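The forecaster had the two drawn structures, the list of bonds that change, and the method to be used. It had no geometry and no energy. The starting material is `C[C:7]#[C:8][C:4](C)(N)[O:6]C`, in which C4 carries a methyl group, an amino group, the methoxy oxygen O6 and the alkyne carbon C8. The product is `C[O:6][C:7](C)=[C:8]=[C:4](C)N`, an allene with the methoxy group now on C7. Written out with labels the step is `C[C:7]#[C:8][C:4](C)(N)[O:6]C>>C[C:7](=[C:8]=[C:4](C)N)[O:6]C`. On paper the change is quickly told: C4-O6 breaks, C7-O6 forms, and the oxygen moves from one end of the three-carbon chain to the other. The reacting atoms C4, C8, C7 and O6 make up a ring of four atoms at the saddle point.

The forecaster reasoned that the amino group on C4 would steady positive charge there as the oxygen pulls away. It thought that this should make the loosening of the old carbon-oxygen bond cheaper than in a plain hydrocarbon shift. The forecaster also argued that bridging a stiff, linear alkyne should still demand a compressed geometry, so it expected a barrier that the amino help would bring down without making the step easy. The two sides of the reaction were expected to lie close in energy. From that the forecaster concluded that the transition state should sit centrally on the path. Both partial bonds to oxygen were expected to be stretched to a like degree, and the forecaster thought that the breaking one would be the shorter of the two because the amino-bearing end should keep its grip on the oxygen somewhat longer.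

Now to the optimised saddle point, beginning with the geometry around the travelling oxygen. For the new bond the calculation finds a C7-O6 distance of 2.07 Å at the transition state, set against a C7-O6 distance of 1.37 Å at the product end of the path. On this distance, the blind forecast of 2.12 Å for C7-O6 at the transition state came out 0.05 Å too long, which counts as a hit. The old bond starts from a C4-O6 distance of 1.44 Å at the reactant end of the path, and the saddle point has a C4-O6 distance of 2.00 Å at the transition state. The forecast of 2.02 Å for C4-O6 came out 0.02 Å too long, which counts as a hit.

The next question is how far each bond has come in electronic terms. A word on definitions belongs here: the charges are IAO charges and the bond orders are of Wiberg's kind, in the IAO basis. The optimised structure has C4-O6 with a bond order of 0.38 at the transition state and C7-O6 with a bond order of 0.30. Expressed as progress, C4-O6 has covered 60% of the way to its product bond order, while C7-O6 has covered 27% of the way to its product bond order. Over both bonds, on average the two forming and breaking bonds stand at 43% of their change in bond order. As to where that places the saddle point along the path, the blind forecast that the transition state would be central holds: the transition state is central.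

The oxygen itself carries -0.41 e on O6 at the reactant end of the path and -0.56 e on O6 at the transition state. For C4 the computed values are 0.32 e on C4 at the reactant end of the path and 0.32 e on C4 at the transition state.

What remains is the height of the climb. The convention for the energies: the level is B3LYP-D3(BJ)/def2-SVP in the gas phase and the energies are given in electronic energy, unless something else is named; a barrier is counted from the minimum at the reactant end of the path. The rearrangement comes with a -9.1 kcal/mol reaction energy in electronic energy between the minima at the two ends of the path at B3LYP-D3(BJ)/def2-SVP in the gas phase. At this level the step is more downhill than the forecast of two sides close in energy suggested. Two further functionals were applied to the same geometries. One of them yields a barrier in electronic energy above the minimum at the reactant end of the path at M06-2X/def2-TZVP//B3LYP-D3(BJ)/def2-SVP in the gas phase that comes to 61.4 kcal/mol. The other yields a barrier in electronic energy above the minimum at the reactant end of the path at ωB97M-V/def2-TZVP//B3LYP-D3(BJ)/def2-SVP in the gas phase that comes to 55.9 kcal/mol. At the level of the geometry itself the step has a barrier in electronic energy above the minimum at the reactant end of the path at B3LYP-D3(BJ)/def2-SVP in the gas phase that comes to 51.0 kcal/mol. Against that value, the blind forecast of 38.0 kcal/mol for the barrier in electronic energy above the minimum at the reactant end of the path at B3LYP-D3(BJ)/def2-SVP in the gas phase came out 13.0 kcal/mol too low.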